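Student: What happens to `C[C@](O)(C#N)CN` in this step, and how high is the climb?

Tutor: Let me begin with what a forecaster who saw only the drawn structures thought on meeting them. The forecaster pictured the aminomethyl arm leaving as a small imine while the cyano group would fold back onto the quaternary carbon. It reasoned that the new ring would be costly, and it thought that giving up a carbon-carbon bond and turning the cyano group into a ring imine would add to the cost. The forecaster judged that the methyl and hydroxyl groups on the quaternary carbon would help only somewhat. It also thought that the amino nitrogen would assist the cleavage by feeding into its neighbouring carbon. To the forecaster the hard part was swinging a linear group round while a hydrogen crossed the ring, so it expected a very high barrier. From that cost it inferred that the transition state should look like the products, with the carbon-carbon bond largely gone and the bond from nitrogen to hydrogen considerably stretched.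

Now read the structures yourself. The labelled reaction is `C[C@:9](O)([C:8]#[N:1])[CH2:4][NH2:2]>>C[C@:9]1(O)[N:1]=[CH:8]1.[NH:2]=[CH2:4]`. C9 carries the methyl group, the hydroxyl group, the cyano group through C8, and the methylene carbon C4. H2 sits on N2. In the products `C[C@@:9]1(O)[CH:8]=[N:1]1` and `[CH2:4]=[NH:2]`, C8-H2 forms and C9-N1 forms, while N2-H2 breaks and C9-C4 breaks. The first product holds a ring of three atoms: C9, C8 and N1. At the transition state the reacting atoms form a ring of six.

Take the geometry next, starting with the hydrogen. In the reactant minimum the calculation has an N2-H2 distance of 1.02 Å at the reactant end of the path, and the saddle point shows an N2-H2 distance of 1.68 Å at the transition state. On that stretch, the forecast of 1.35 Å for N2-H2 is 0.33 Å shorter than the calculated value. The carbon-carbon bond starts with a C9-C4 distance of 1.55 Å at the reactant end of the path, and the optimised saddle point has a C9-C4 distance of 2.10 Å at the transition state. The forecast of 2.20 Å for C9-C4 is 0.10 Å longer than the calculated value and counts as a hit.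

How far has each bond come? A word on terms: bond orders are Wiberg bond orders in the IAO basis and charges are IAO charges, at B3LYP-D3(BJ)/def2-SVP. For the two bonds to hydrogen, N2-H2 has covered 80% of the way to its product bond order at the transition state, and C8-H2 has covered 78% of the way to its product bond order. For the two bonds at C9, C9-C4 has covered 58% of the way to its product bond order, and C9-N1 has covered 33% of the way to its product bond order. Over the whole set, on average the four forming and breaking bonds stand at 62% of their change in bond order. As for where the saddle point lies on the path, the blind forecast that the transition state would be late holds: this is a late transition state.

That leaves the energy, and here a convention is needed: the level is ωB97M-V/def2-TZVP//B3LYP-D3(BJ)/def2-SVP in the gas phase and the energies are given in electronic energy, unless something else is named; a barrier is counted from the minimum at the reactant end of the path. The climb comes out as a 98.8 kcal/mol barrier in electronic energy above the minimum at the reactant end of the path at ωB97M-V/def2-TZVP//B3LYP-D3(BJ)/def2-SVP in the gas phase. Set against that number, the blind forecast of 65.0 kcal/mol for the barrier in electronic energy above the minimum at the reactant end of the path at ωB97M-V/def2-TZVP//B3LYP-D3(BJ)/def2-SVP in the gas phase lies 33.8 kcal/mol under the calculated value.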